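The discussion begins at the reactant end of the path, where every bond still stands as drawn in the two reactants, the azide `COC[N:3]=[N+:2]=[N-:1]` and the nitroalkene `O=[N+]([O-])[C:5]1=[CH:6]CCC1`. The azide is a chain of three nitrogens: N3 carries the methoxymethyl group, N2 is the central atom with the formal positive charge, and N1 is the terminal atom with the formal negative charge. In the alkene, C5 and C6 are joined by the double bond of a five-membered carbon ring. C5 carries the nitro group, C6 carries a hydrogen, and the other three ring atoms are methylene groups. The product as drawn is `COC[N:3]1[N:2]=[N:1][C@@H:6]2CCC[C@:5]12[N+](=O)[O-]`.

The step drawn here, read from left to right, is a 1,3-dipolar cycloaddition of an azide to an alkene.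

Reading the two sides against each other, two bonds form, N3-C5 and N1-C6. The drawn product thus holds a new five-membered ring of three nitrogens and two carbons, and this ring shares C5 and C6 with the carbon ring. The nitro group stands on C5 on both sides of the drawing. C5-C6 drops to a single bond, and N3-N2 drops to a single bond as well. The drawings leave open the energy of the way between the two ends, and the position of the saddle point on that way.

The setting, unless another is named: electronic energy, B3LYP-D3(BJ)/def2-SVP, the gas phase; a barrier is measured from the complex of the two partners. Bond orders are Wiberg bond orders in the IAO basis and charges are IAO charges. The atoms to look at on the way are N3 with C5 and N1 with C6. Once 27% of the stretch of the path in which the bonds change lies behind, the electronic energy at B3LYP-D3(BJ)/def2-SVP in the gas phase has come to 15.5 kcal/mol above the complex of the two partners; N3-C5 measures 2.29 Å (bond order 0.15), N1-C6 measures 2.26 Å (0.21).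

Where does the transition state lie? The transition state lies at 45% of the stretch of the path in which the bonds change. How high does it stand? The calculation gives a barrier above the complex of the two partners, in electronic energy at B3LYP-D3(BJ)/def2-SVP in the gas phase that comes to 18.2 kcal/mol. Beside it stands a barrier above the complex of the two partners, in electronic energy at ωB97M-V/def2-TZVP//B3LYP-D3(BJ)/def2-SVP in the gas phase that comes to 23.0 kcal/mol. How far have the bond changes come at that saddle point? Judged by how far the bond changes have come at the transition state, 36% on average (under 40% early, over 60% late), the transition state is early; the per cent of the stretch says where it lies on the way, which is another measure. The path runs in one stage.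

The atoms to look at once more are the same two pairs, now as N3-C5 and N1-C6 in the new ring. Once 100% of the stretch of the path in which the bonds change lies behind, the electronic energy at B3LYP-D3(BJ)/def2-SVP in the gas phase has come to 14.1 kcal/mol below the complex of the two partners; N3-C5 measures 1.56 Å (bond order 0.91), N1-C6 measures 1.50 Å (0.97). The path goes on beyond the point at 100% of that stretch: the energy there is still 7.5 kcal/mol above the minimum at the product end of the path. The step as a whole carries a reaction energy between the minima at the two ends of the path, in electronic energy at B3LYP-D3(BJ)/def2-SVP in the gas phase that comes to -21.6 kcal/mol.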